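`C[C:6]1(C)[C:1](c2ccc(Br)cc2)=[CH:3][CH2:8][S:2]1(=O)=O`

Two bonds have to break, C6-S2 and C8-S2, and no atoms that start apart end up bonded: `C[C:6]1(C)[C:1](c2ccc(Br)cc2)=[CH:3][CH2:8][S:2]1(=O)=O>>C[C:6](C)=[C:1](c1ccc(Br)cc1)[CH:3]=[CH2:8].O=[S:2]=O`. Read the left side first. The ring has five atoms: S2, C6, C1, C3 and C8. S2 carries two oxygens, C6 carries two methyl groups, C1 carries the bromophenyl group and is double-bonded to C3, and C8 is the methylene that links C3 back to S2. On the right, sulfur has left with both its oxygens. C6-C1 rises to a double bond, C3-C8 rises to a double bond, and C1-C3 drops to a single bond. The step drawn here, read from left to right, is a cheletropic loss of sulfur dioxide from a 3-sulfolene to a diene.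

Anyone planning to use this step has a few plain questions. How high is the barrier? What is the energy difference between the two ends of the path? And how far do those two figures differ from one level of theory to another?

The structures come from B3LYP-D3(BJ)/def2-SVP: the saddle point and the minima on both sides were optimised there, and every other level below is a single point on those geometries. For all that comes next, the setting, unless another is named: electronic energy, B3LYP-D3(BJ)/def2-SVP, the gas phase, with a barrier measured from the minimum at the reactant end of the path. To get sulfur out of the ring, the calculation puts in front of the reactant a barrier that comes to 21.7 kcal/mol above the minimum at the reactant end of the path, in electronic energy at B3LYP-D3(BJ)/def2-SVP in the gas phase. For the overall change it finds a 2.6 kcal/mol reaction energy between the minima at the two ends of the path, in electronic energy at B3LYP-D3(BJ)/def2-SVP in the gas phase.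

Now the other levels, one after another. On those geometries the ring faces a barrier that comes to 24.4 kcal/mol above the minimum at the reactant end of the path, in electronic energy at B3LYP/6-31G(d)//B3LYP-D3(BJ)/def2-SVP in the gas phase. The two ends of the path are separated by a 5.0 kcal/mol reaction energy between the minima at the two ends of the path, in electronic energy at B3LYP/6-31G(d)//B3LYP-D3(BJ)/def2-SVP in the gas phase. How far apart are the two barriers? From B3LYP-D3(BJ)/def2-SVP to B3LYP/6-31G(d)//B3LYP-D3(BJ)/def2-SVP the barrier, counted from the minimum at the reactant end of the path, rises by 2.7 kcal/mol; both barriers are in electronic energy in the gas phase.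

What does the step cost on the next level? On the same geometries the calculation returns a barrier that comes to 30.7 kcal/mol above the minimum at the reactant end of the path, in electronic energy at ωB97X-D/def2-SVP//B3LYP-D3(BJ)/def2-SVP in the gas phase. For the two ends it returns a 9.7 kcal/mol reaction energy between the minima at the two ends of the path, in electronic energy at ωB97X-D/def2-SVP//B3LYP-D3(BJ)/def2-SVP in the gas phase. And the distance to the starting figure? From B3LYP-D3(BJ)/def2-SVP to ωB97X-D/def2-SVP//B3LYP-D3(BJ)/def2-SVP the barrier, counted from the minimum at the reactant end of the path, rises by 9.0 kcal/mol; both barriers are in electronic energy in the gas phase.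

One level remains. On those same geometries the ring has to pass a barrier that comes to 33.3 kcal/mol above the minimum at the reactant end of the path, in electronic energy at M06-2X/def2-TZVP//B3LYP-D3(BJ)/def2-SVP in the gas phase. The overall change comes out as a 13.7 kcal/mol reaction energy between the minima at the two ends of the path, in electronic energy at M06-2X/def2-TZVP//B3LYP-D3(BJ)/def2-SVP in the gas phase. What separates this barrier from the first one? From B3LYP-D3(BJ)/def2-SVP to M06-2X/def2-TZVP//B3LYP-D3(BJ)/def2-SVP the barrier, counted from the minimum at the reactant end of the path, rises by 11.6 kcal/mol; both barriers are in electronic energy in the gas phase.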